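Reading the groups off `C[C:6](=O)[N:4](C)/[C:8](C)=[N:5]/C1CC1>>C[C:6](=O)[N:5](C1CC1)/[C:8](C)=[N:4]/C`: N4 bears a methyl group, the acetyl carbon C6 and the amidine carbon C8. C8 bears a methyl group of its own and is double-bonded to N5, and N5 bears a cyclopropyl group. C6 bears a methyl group and a doubly bonded oxygen, so the left-hand molecule is an amidine with an acetyl group on its singly bonded nitrogen. As drawn, from left to right, this step is a 1,3-shift of an acyl group between the two nitrogens of an amidine. The two nitrogens differ in what they carry, methyl on N4 and cyclopropyl on N5, so the two sides of the arrow are two different compounds, isomers of each other, and neither shows a formal charge. C6-N5 forms. C6-N4 breaks. N4-C8 rises to a double bond. C8-N5 drops to a single bond. C6 is the one carbon that changes its nitrogen partner, and C8 stays bonded to both nitrogens on both sides of the arrow, with its methyl group in place. The acetyl group keeps its methyl group and its carbon-oxygen double bond. The methyl group on N4 and the cyclopropyl group on N5 stay on their nitrogens, and the three-membered ring is intact as drawn. New in the product are the acetyl group on N5, which now bears C8, C6 and the cyclopropyl group, and the double bond from C8 to N4, which now bears C8 and its methyl group. On geometries from B3LYP-D3(BJ)/def2-SVP throughout: electronic energies in the gas phase, with barriers from the reactant at its lowest located minimum. This step's barrier reads 31.0 kcal/mol at B3LYP-D3(BJ)/def2-SVP and 30.9 kcal/mol at ωB97M-V/def2-TZVP, a move by -0.1 kcal/mol. Among the 68 steps of its class computed alike the median move is +1.3 kcal/mol; between +0.6 kcal/mol and +2.0 kcal/mol lie eight of ten: this step lies under the lower end of that span. What to allow for on a next step of this class computed alike: 0.7 kcal/mol around the barrier at B3LYP-D3(BJ)/def2-SVP with the class's median added, as in eight of ten or more of these steps. For this step the sum is 32.3 kcal/mol and the barrier at ωB97M-V/def2-TZVP 30.9 kcal/mol: 1.4 kcal/mol apart, outside the allowance; taken as it is, the barrier at B3LYP-D3(BJ)/def2-SVP misses that at ωB97M-V/def2-TZVP by 0.1 kcal/mol; this step is one of the 68 steps counted.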